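`O=[C:3]=[CH:1]Cl.C[Si](C)(C)CC[CH:7]=[O:9]>>C[Si](C)(C)CC[C@H:7]1[C@H:1](Cl)[C:3](=O)[O:9]1`

`O=[C:3]=[CH:1]F.C[Si](C)(C)CC[CH:7]=[O:9]>>C[Si](C)(C)CC[C@H:7]1[C@H:1](F)[C:3](=O)[O:9]1`

The two reactions shown share their class: either one, taken from left to right as drawn, is a [2+2] cycloaddition of a ketene with a carbonyl compound to a beta-lactone.

Same in both: one left-hand molecule is an aldehyde, with C7 as its carbonyl carbon and O9 as its carbonyl oxygen, and a chain of two methylene units runs from C7 to a trimethylsilyl group. The other left-hand molecule is the ketene. Its central carbon is C3, double-bonded to an oxygen and to C1, and C1 carries one hydrogen and a halogen. Each right-hand side is a single molecule, the beta-lactone. Its ring has four atoms: three carbons and one oxygen. Two bonds form, the same pair in both members: C1-C7 and C3-O9. That closes the ring, running C7, C1, C3, O9 and back to C7. C1-C3 drops to a single bond, and C7-O9 drops to a single bond. The one group changed is that halogen: chlorine in the chloro member, fluorine in the fluoro member. On the left-hand side it sits directly on C1, an atom whose bonds change. On the right-hand side it is still on C1, now a ring carbon bonded to both C3 and C7.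

For both members the reaction energy is taken between the separate, relaxed molecules of the two sides, right-hand side less left-hand side; gas phase and electronic energy are common to the four reaction energies; reactants and products keep the structures optimised at B3LYP-D3(BJ)/def2-SVP, at whichever level their energy is computed; lower means more negative or less positive, and a lower member is named only where the two differ by more than 1.0 kcal/mol.

At B3LYP-D3(BJ)/def2-SVP the reaction energy of the chloro member is -36.8 kcal/mol and that of the fluoro member -44.6 kcal/mol: a difference of 7.8 kcal/mol, and the fluoro member lies lower.

The chloro member has a reaction energy of -32.7 kcal/mol at B3LYP-D3(BJ)/def2-TZVP, the fluoro member one of -39.8 kcal/mol: a difference of 7.1 kcal/mol, and the fluoro member lies lower.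

The difference, the fluoro member's reaction energy less the chloro member's, is what a formal exchange would cost or give: the fluoro member's reaction forwards together with the chloro member's backwards.

The step from B3LYP-D3(BJ)/def2-SVP to B3LYP-D3(BJ)/def2-TZVP changes the reaction energy of the chloro member by +4.1 kcal/mol and that of the fluoro member by +4.8 kcal/mol; the difference between the two changes by 0.7 kcal/mol, from -7.8 kcal/mol to -7.1 kcal/mol.

Within the class (461 counted pairs from 357 reactions), a pair's difference changes by a median of 0.4 kcal/mol, against 6.2 kcal/mol for a reaction energy alone, both as sizes; in eight pairs out of ten the change is 1.1 kcal/mol or less; ranking is possible at B3LYP-D3(BJ)/def2-SVP for 393 pairs: at B3LYP-D3(BJ)/def2-TZVP the ranking comes out the same in 382, opposite in none, too close to call in 11; this pair was itself counted.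

On a further pair from this class, the difference at B3LYP-D3(BJ)/def2-TZVP can be put equal to the one at B3LYP-D3(BJ)/def2-SVP, a rule that is off by 1.1 kcal/mol or less eight times out of ten; the lower member stays the lower in 382 of 393 pairs that can be ranked; one reaction energy alone shifts by 6.2 kcal/mol in the median, at least double the 0.4 kcal/mol of a difference; whether either level is right in itself, these counts do not say.

In this pair the difference changes by 0.7 kcal/mol, within the rule's 1.1 kcal/mol; the fluoro member stays the lower member, at B3LYP-D3(BJ)/def2-SVP and at B3LYP-D3(BJ)/def2-TZVP.

How often such an estimate holds was counted on some computed cases of the class; for further cases it may hold less often.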